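`CCOC(=O)/[CH:2]=[S+:1]/[O-:6].FC(F)(F)[C:8]#[CH:3]`

Five atoms, one ring: C2, S1 and O6 from one molecule, C8 and C3 from the other. I write the step down as drawn: `CCOC(=O)/[CH:2]=[S+:1]/[O-:6].FC(F)(F)[C:8]#[CH:3]>>CCOC(=O)[C@H:2]1[S:1][O:6][CH:3]=[C:8]1C(F)(F)F`. I go through the left side now. C2 carries the ester group and one hydrogen, and it is double-bonded to S1. S1 carries the formal plus charge and O6 the formal minus charge. In the other molecule, C8 carries the trifluoromethyl group, C3 carries one hydrogen, and the two share a triple bond. Now the right side. C2-C8 forms. O6-C3 forms. So two bonds form, and the ring closes through them. C2-S1 drops to a single bond. C8-C3 stands as a double bond in the product. The formal charges on S1 and O6 are gone from the drawing. I can name the step now.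

As drawn, from left to right, this step is a 1,3-dipolar cycloaddition of a sulfine (a thiocarbonyl oxide) to an alkyne. This sulfine has two forms, and this step starts from the one with the larger group on carbon across from the oxygen; its barrier and reaction energy count from that form alone.

Four things are open. How high is the saddle point on the way to that ring? Does that height stay put when I keep the structures and change the method? What does a continuum around the molecules do to it? Where does the step end?

I need a setting before any number. The setting, unless another is named: electronic energy, ωB97M-V/def2-TZVP//B3LYP-D3(BJ)/def2-SVP, the gas phase, with a barrier measured from the separated molecules. I keep the structures fixed and walk through the methods. Level after level on the same structures (the saddle point and the minima on both sides, from B3LYP-D3(BJ)/def2-SVP), the barrier in electronic energy above the separated molecules in the gas phase reads 7.4 kcal/mol at B3LYP-D3(BJ)/def2-SVP, 7.5 kcal/mol at B3LYP-D3(BJ)/6-31G(d), 10.6 kcal/mol at M06-2X/6-31G(d) and 18.3 kcal/mol at ωB97M-V/def2-TZVP. The last value in that row belongs to my setting.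

Now I compare against the method that made the geometry. I begin with the nearest neighbour: going from B3LYP-D3(BJ)/def2-SVP to B3LYP-D3(BJ)/6-31G(d)//B3LYP-D3(BJ)/def2-SVP, in electronic energy in the gas phase, moves the barrier, counted from the separated molecules, by 0.1 kcal/mol: the two values count as about the same. Then I take the next method in the row: going from B3LYP-D3(BJ)/def2-SVP to M06-2X/6-31G(d)//B3LYP-D3(BJ)/def2-SVP, in electronic energy in the gas phase, raises the barrier, counted from the separated molecules, by 3.2 kcal/mol.

The continuum comes last. I have two models and two media, and I take them one at a time. I begin with this pair: at B3LYP-D3(BJ)/def2-SVP, in electronic energy, a conductor-like polarizable continuum model of acetonitrile in place of the gas phase raises the barrier, counted from the separated molecules, by 2.4 kcal/mol. I swap the model and keep the medium: at B3LYP-D3(BJ)/def2-SVP, in electronic energy, the SMD (solvation model based on density) continuum model of acetonitrile in place of the gas phase raises the barrier, counted from the separated molecules, by 1.3 kcal/mol. Now I turn to the other medium: at B3LYP-D3(BJ)/def2-SVP, in electronic energy, a conductor-like polarizable continuum model of toluene in place of the gas phase raises the barrier, counted from the separated molecules, by 1.3 kcal/mol. I swap the model once again: at B3LYP-D3(BJ)/def2-SVP, in electronic energy, the SMD (solvation model based on density) continuum model of toluene in place of the gas phase moves the barrier, counted from the separated molecules, by 0.8 kcal/mol: the two values count as about the same.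

That leaves the end of the path. The step has a -63.8 kcal/mol reaction energy at B3LYP-D3(BJ)/def2-SVP in the gas phase, in electronic energy, between the minima at the two ends of the path. It also has a -54.6 kcal/mol reaction energy at ωB97M-V/def2-TZVP//B3LYP-D3(BJ)/def2-SVP in the gas phase, in electronic energy, between the minima at the two ends of the path.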